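I start with the bonds. Two carbon-carbon bonds have to form, and no bond breaks. The partners are `C[C:1]#[N+:7][CH2-:4]` and `CC/[CH:3]=[CH:5]/[N+](=O)[O-]`. The former has C4 as its methylene end and C1 as the carbon that carries the methyl group, with N7 between them. The latter has C3 carrying the ethyl group and C5 carrying the nitro group. C5-C3 is its double bond, and C5-C3 drops to a single bond on either path, while C1-N7 drops from a triple to a double bond.

Each end of the three-atom unit has to find one end of the double bond. That leaves two pairings, and I write both down. On the path named nitro-bearing carbon at substituted carbon, C1-C5 forms and C4-C3 forms: `C[C:1]#[N+:7][CH2-:4].CC/[CH:3]=[CH:5]/[N+](=O)[O-]>>CC[C@@H:3]1[CH2:4][N:7]=[C:1](C)[C@H:5]1[N+](=O)[O-]`. On the path named nitro-bearing carbon at unsubstituted carbon, C1-C3 forms and C4-C5 forms: `C[C:1]#[N+:7][CH2-:4].CC/[CH:3]=[CH:5]/[N+](=O)[O-]>>CC[C@H:3]1[C:1](C)=[N:7][CH2:4][C@@H:5]1[N+](=O)[O-]`.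

Both products are drawn with a five-membered ring. In `CC[C@@H:3]1[CH2:4][N:7]=[C:1](C)[C@H:5]1[N+](=O)[O-]` the nitro-bearing C5 is bonded to C1, the ring carbon with the methyl group. In `CC[C@H:3]1[C:1](C)=[N:7][CH2:4][C@@H:5]1[N+](=O)[O-]` it is bonded to C4, the ring methylene. Same atoms, same ring size, another pairing.

So my questions are plain. How far have the new bonds come at each transition state? How is the charge spread over the reacting carbons? What barrier does each path have, and do the two stand apart?

I take the pairing with C1-C5 and C4-C3 now. I need a measure of progress. The bond orders are of Wiberg's kind, in the IAO basis and the charges are IAO charges, at B3LYP-D3(BJ)/def2-SVP. For this pairing, the two forming bonds have made 17% of their change in bond order on average at the transition state of the nitro-bearing carbon at substituted carbon path. Next I look at the two carbons of the old double bond. There I read C5 with a charge of -0.15 e and C3 with a charge of -0.11 e.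

Now I turn to the pairing with C1-C3 and C4-C5. For this one, the two forming bonds have made 17% of their change in bond order on average at the transition state of the nitro-bearing carbon at unsubstituted carbon path. The carbons of the old double bond come out as C3 with a charge of -0.09 e and C5 with a charge of -0.17 e. Where on the way to the ring do these two structures stand? The transition state is early in both paths.

Now the energies. The level is ωB97M-V/def2-TZVP//B3LYP-D3(BJ)/def2-SVP in the gas phase and the energies are given in electronic energy, unless something else is named; a barrier is counted from the separated molecules. Both paths start from the same two partners, and I put their barriers side by side. The barrier in electronic energy above the separated molecules at ωB97M-V/def2-TZVP//B3LYP-D3(BJ)/def2-SVP in the gas phase on the nitro-bearing carbon at substituted carbon path, -0.8 kcal/mol, and that on the nitro-bearing carbon at unsubstituted carbon path, -1.6 kcal/mol, are about the same. How wide is the gap? The barrier in electronic energy above the separated molecules at ωB97M-V/def2-TZVP//B3LYP-D3(BJ)/def2-SVP in the gas phase of the nitro-bearing carbon at unsubstituted carbon path and that of the nitro-bearing carbon at substituted carbon path lie 0.8 kcal/mol apart, which counts as about the same. Can I name a path from this? The nitro-bearing carbon at unsubstituted carbon path and the nitro-bearing carbon at substituted carbon path lie too close to name a winner.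

What still sets the two transition states apart? I look at how evenly the two new bonds are made.

The synchronicity at the transition state of the nitro-bearing carbon at unsubstituted carbon path, 0.61, is smaller than that at the transition state of the nitro-bearing carbon at substituted carbon path, 0.67. Then I go to the charge on the methyl-bearing carbon of the three-atom unit. The charge on C1 at the transition state of the nitro-bearing carbon at unsubstituted carbon path, 0.07 e, is more negative than that at the transition state of the nitro-bearing carbon at substituted carbon path, 0.10 e. The methylene end comes next. The charge on C4 at the transition state of the nitro-bearing carbon at unsubstituted carbon path, -0.24 e, is more positive than that at the transition state of the nitro-bearing carbon at substituted carbon path, -0.29 e.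

Now the product side, with the two rings I drew at the start. The reaction energy in electronic energy between the separate, relaxed molecules of the two sides at ωB97M-V/def2-TZVP//B3LYP-D3(BJ)/def2-SVP in the gas phase on the nitro-bearing carbon at substituted carbon path, -78.2 kcal/mol, and that on the nitro-bearing carbon at unsubstituted carbon path, -79.1 kcal/mol, are about the same. One look remains, at the same two barriers on the level of the geometries. The barrier in electronic energy above the separated molecules at B3LYP-D3(BJ)/def2-SVP in the gas phase on the nitro-bearing carbon at substituted carbon path, -4.5 kcal/mol, and that on the nitro-bearing carbon at unsubstituted carbon path, -5.0 kcal/mol, are about the same.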